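`c1cc(C[S:3][O:2][CH2:6][C:1]#[CH:4])ccn1`

The sulfur atom S3 carries a methylene group linked to a pyridine ring at the position opposite the ring nitrogen, and it is singly bonded to the oxygen O2. O2 sits on the methylene carbon C6, and C6 is joined to C1, the inner carbon of a terminal alkyne whose outer carbon, C4, bears one hydrogen. The reaction as drawn is `c1cc(C[S:3][O:2][CH2:6][C:1]#[CH:4])ccn1>>c1cc(C[S@@:3]([CH:4]=[C:1]=[CH2:6])=[O:2])ccn1`. As drawn, from left to right, this step is a [2,3]-sigmatropic rearrangement of a propargylic sulfenate to an allenyl sulfoxide.

S3, O2, C6, C1 and C4 make a chain of five atoms with S3 and C4 at its two ends, and the drawing joins those ends: the new bond C4-S3 forms, and C6-O2 breaks. On the left S3 has two neighbours, O2 and the methylene carbon of the side chain; on the right it has three, those same two and C4. The right side also draws C1-C6 and O2-S3 as double bonds where the left side has single ones, and C4-C1 as a double bond where the left side has a triple one, which leaves C4, C1 and C6 as the allene. C6 stays a methylene carbon on both sides, and the pyridine ring is drawn alike on both.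

The drawing settles which atoms are joined; the energies and the progress of these bonds come from the calculation. The level is B3LYP-D3(BJ)/def2-SVP in the gas phase and the energies are given in electronic energy, unless something else is named; a barrier is counted from the minimum at the reactant end of the path. Bond orders are Wiberg bond orders in the IAO basis and charges are IAO charges.

Where on the path does the transition state lie? The transition state comes at 43% of the stretch of the path in which the bonds change. The atoms to look at there are S3, C4, O2 and C6. 43% into the stretch of the path in which the bonds change, the electronic energy at B3LYP-D3(BJ)/def2-SVP in the gas phase stands at 21.5 kcal/mol above the minimum at the reactant end of the path; C4-S3 is 2.35 Å long (bond order 0.37), C6-O2 is 1.87 Å long (0.50).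

How high is the barrier? The calculation finds a barrier of 21.5 kcal/mol in electronic energy above the minimum at the reactant end of the path at B3LYP-D3(BJ)/def2-SVP in the gas phase. Beside it stands a barrier of 24.0 kcal/mol in electronic energy above the minimum at the reactant end of the path at ωB97M-V/def2-TZVP//B3LYP-D3(BJ)/def2-SVP in the gas phase.

How far have the bond changes come at the transition state? Judged by how far the bond changes have come at the transition state, 46% on average (under 40% early, over 60% late), the transition state is central; the per cent of the stretch says where it lies on the way, which is another measure. The path has a single stage.

The bonds to look at next are C4-S3 and C6-O2. 98% into the stretch of the path in which the bonds change, the electronic energy at B3LYP-D3(BJ)/def2-SVP in the gas phase stands at 7.4 kcal/mol above the minimum at the reactant end of the path; C4-S3 is 1.87 Å long (bond order 0.78), C6-O2 is 2.73 Å long (0.05). The point at 98% of that stretch is not the path's end: its energy stands 5.4 kcal/mol above the minimum at the product end of the path. The step has a reaction energy in electronic energy between the minima at the two ends of the path at B3LYP-D3(BJ)/def2-SVP in the gas phase that comes to 2.0 kcal/mol. Oxidised sulfur needs a larger basis than def2-SVP. This step's reaction energy is better taken from ωB97M-V/def2-TZVP, which on the same geometries gives -4.7 kcal/mol. In electronic energy the step is therefore downhill, not uphill.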